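The reaction as drawn is `c12c([n:1]cnc1N/N=C\c1cccs1)sc(C)c2CC.[CH3:9][Br:3]>>c1(CC)c2c(N/N=C\c3cccs3)nc[n+:1](c2sc1C)[CH3:9].[Br-:3]`. In the substrate, N1 belongs to the six-membered ring that holds two nitrogens. One neighbour of N1 is a ring carbon bearing only hydrogen, and beyond that carbon lies the second ring nitrogen. The other neighbour is the fusion carbon, which also carries the sulfur of the fused five-membered ring. That five-membered ring bears an ethyl and a methyl group. The carbon next to the second ring nitrogen carries a chain that runs through two nitrogens and a carbon to a thiophene ring. In the bromomethane, C9 carries three hydrogens and Br3. On the right, N1-C9 forms and C9-Br3 breaks; N1 has a positive formal charge and bromide is a separate anion.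

The step is an SN2 attack on an alkyl halide by a pyridine-type ring nitrogen.

How high is the barrier of this step? In which kind of energy is it quoted, and counted from where?

For the opening figure, the zero is the separated molecules, with gas-phase electronic energy, unless said otherwise. The geometries and energies stem from OrbMol v2, which is a neural network potential. The saddle point of this methyl transfer stands at a 27.7 kcal/mol barrier, in electronic energy, above the isolated molecules. The path was traced from a single starting conformer.

The next kind of energy to hand is free energy, with low modes treated after Grimme. In that treatment each vibration's entropy lies between that of a harmonic oscillator and that of a free rotor, the softer the vibration the closer to the rotor, while zero-point energy and enthalpy stay harmonic. Here, on the scale of free energy (low modes treated after Grimme, 1 atm and 298 K), the barrier counted from the separated molecules stands 12.0 kcal/mol above its value in electronic energy. The step then shows a 39.7 kcal/mol barrier, in free energy, above the separate molecules.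

What happens when the zero moves? Counting from the two partners' complex instead of the isolated molecules puts 3.1 kcal/mol on the electronic barrier. The saddle point now stands at a 30.8 kcal/mol barrier, in electronic energy, above the partners' complex. Back in free energy, the step shows a 32.7 kcal/mol barrier, in free energy, above the partners' complex. The potential was trained to match ωB97M-V in def2-TZVPD.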